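`CC(=O)[N-:4][N+:9](C)=[CH2:1].C1CC1[C:5]#[CH:3]`

Read from the drawn structures, an acetyl group sits on N4, a methyl group sits on N9, and C1 is a methylene end carrying two hydrogens; in the alkyne, a cyclopropyl group sits on C5, and C3 is the terminal carbon with one hydrogen: `CC(=O)[N-:4][N+:9](C)=[CH2:1].C1CC1[C:5]#[CH:3]>>CC(=O)[N:4]1[N:9](C)[CH2:1][C:5](C2CC2)=[CH:3]1`. The step drawn here, read from left to right, is a 1,3-dipolar cycloaddition of an azomethine imine to an alkyne.

The azomethine imine `[CH2:1]=[N+:9](C)[N-:4]C(C)=O` has its reacting part in the three-atom chain C1, N9, N4. C1 is joined to N9 by a double bond, and N9 bears the formal positive charge. N4 is joined to N9 by a single bond and bears the formal negative charge, and the carbonyl carbon of the acetyl group is attached directly to N4. The molecule as a whole is neutral. The alkyne `[CH:3]#[C:5]C1CC1` offers C5 and C3, joined by a triple bond, and its three-membered carbon ring is attached to C5 through one ring carbon.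

The two ends of the chain, C1 and N4, are the atoms that take up new bonds on the side of the azomethine imine. Two bonds form: C1-C5 joins the methylene end to the substituted alkyne carbon, and N4-C3 joins the acetyl-bearing nitrogen to the terminal alkyne carbon. No bond breaks in the drawn change. C1-N9 drops to a single bond.

The product `CC(=O)[N:4]1[CH:3]=[C:5](C2CC2)[CH2:1][N:9]1C` is a five-membered ring containing two neighbouring nitrogen atoms, and it carries no formal charges. Its one ring double bond is C5-C3, where the alkyne had a triple bond; C1 is now a ring methylene between N9 and C5.

B3LYP-D3(BJ)/def2-SVP, gas phase, for energies, geometries and harmonic frequencies alike; in this class two molecules meet at the saddle point, and both barriers count from the separated molecules. Added here is the change in zero-point energy, the energy that a molecule's vibrations keep even at absolute zero. The barrier goes from 9.3 kcal/mol in electronic energy to 10.2 kcal/mol with zero-point energy: by +0.9 kcal/mol. 54 reactions counted for the class: a median correction of +1.0 kcal/mol, four in five between +0.7 kcal/mol and +1.2 kcal/mol. Adding 1.0 kcal/mol to the electronic barrier of each of these reactions gave the one with zero-point energy to within 0.3 kcal/mol in at least four cases in five: the margin to keep. Here: 9.3 kcal/mol plus 1.0 kcal/mol makes 10.3 kcal/mol, against 10.2 kcal/mol computed: 0.1 kcal/mol apart, inside the margin.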